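The forecaster's first thought, on seeing the structures, would be of a carbamoyl carbon handed from a carbon neighbour to an oxygen neighbour. Let us put the reactant on the board: `C=[C:6]([C:5](N)=O)[N:4](C)[OH:2]`. What we can read off it ourselves is plain enough. C6 carries C5 and N4, and N4 carries O2, the oxygen of a hydroxyl group. The products are `C=[C:6]=[N:4]C` and `N[C:5](=O)[OH:2]`. Between the two drawings C5-O2 forms, C5-C6 breaks, N4-O2 breaks, and N4-C6 rises to a double bond. The four atoms C6, C5, O2 and N4 make up a ring of four at the transition state.

Now the forecaster's reasoning about the height of the barrier. The forecaster reasoned that the nitrogen-oxygen single bond should be weak and cheap to cleave. It reasoned that the nitrogen lone pair and the developing carbon-nitrogen pi bond would compensate as the oxygen departs. The forecaster thought the migrating carbon would be electrophilic, and it thought the oxygen would act as a nucleophile toward it. On the other side of the ledger, the forecaster argued that a four-centre arrangement should cost energy. It reasoned that a strong carbon-carbon bond would have to be given up, and that the orbital alignment of such an acyl shift would be poor. From that balance the forecaster guessed its barrier.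

On geometry, the forecaster pictured the migrating carbon roughly equidistant between its old and its new partner. It expected the nitrogen-oxygen bond to be elongated and weakened but not yet broken. The forecaster judged that bond breaking and bond forming should balance in the cyclic arrangement, and that the transition state should be a central one.

We turn to the calculation, geometry before energy. At the saddle point the calculation gives 1.72 Å for C5-O2 and 1.74 Å for C5-C6 and 2.05 Å for N4-O2 at the transition state. For what comes next we need a convention: the bond orders are of Wiberg's kind, in the IAO basis and the charges are IAO charges, at B3LYP-D3(BJ)/def2-SVP on the data set's geometries. In those terms the calculation gives a C5-O2 bond order of 0.53 at the transition state, a C5-C6 bond order of 0.59 and an N4-O2 bond order of 0.35. The fourth edge of the ring shows an N4-C6 bond order of 1.41. On how far each has come: C5-O2 has made 51% of its change in bond order, and C5-C6 has made 38% of its change in bond order. For the bond to nitrogen, N4-O2 has made 64% of its change in bond order. Over the set, the three forming and breaking bonds have made 51% of their change in bond order on average, and the calculation gives a synchronicity of 0.87 at the transition state. The charges there put C5 with a charge of 0.52 e at the transition state beside O2 with a charge of -0.57 e.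

Now the energies, and a word on how we count them: unless something else is named, an energy here is an electronic energy at B3LYP-D3/TZVP in the gas phase, and a barrier is counted from the reactant as the data set optimised it on its own. Bond orders and charges are ours, at B3LYP-D3(BJ)/def2-SVP on the geometries of the RGD1 data set; the energies are that set's own, at B3LYP-D3/TZVP; the set assigned the saddle point to this reaction with a trained classifier, and it reports no path followed from it at a DFT level. For the forward step the calculation gives a barrier of 66.4 kcal/mol in electronic energy at B3LYP-D3/TZVP in the gas phase (above the reactant as the data set optimised it on its own). For the two sides of the equation it gives a reaction energy in electronic energy at B3LYP-D3/TZVP in the gas phase (between the molecules of the two sides, each as the data set optimised it on its own) that comes to -15.3 kcal/mol. For the way back it gives a reverse barrier of 81.7 kcal/mol in electronic energy at B3LYP-D3/TZVP in the gas phase (above the separate products, each as the data set optimised it on its own).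

That leaves us to go down the board item by item. On the new bond to oxygen: the blind forecast of 1.95 Å for C5-O2 at the transition state came out 0.23 Å too long. On the bond between nitrogen and oxygen: the forecast of 1.75 Å for N4-O2 came out 0.30 Å too short. On the position of the saddle point: the blind forecast that the transition state would be central holds: the saddle point is central. On the barrier: the blind forecast of 38.0 kcal/mol for the barrier in electronic energy at B3LYP-D3/TZVP in the gas phase (above the reactant as the data set optimised it on its own) came out 28.4 kcal/mol too low.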